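Bond to make, bond to break: the rearrangement `COCc1cc[c:8]([O:1]/[C:2](C(F)(F)F)=[N:3]/C)cc1>>COCc1cc[c:8]([N:3](C)[C:2](C(F)(F)F)=[O:1])cc1` needs C8-N3 to form and C8-O1 to break. I read the left side the way I read any scheme on a group meeting slide, atom by atom. C8 is a carbon of a benzene ring, and the carbon para to it carries a methoxymethyl group. O1 links C8 to C2. C2 carries the trifluoromethyl group and a double bond to N3, and N3 carries a methyl group. So the chain to watch is C8, O1, C2, N3, with the ring carbon at one end and the nitrogen at the other.

On the right, N3 has three single bonds, to C8, to C2 and to its methyl carbon. C2 is now the carbon of an amide, and O1 is its carbonyl oxygen. Two other bonds change in the same step: O1-C2 rises to a double bond and C2-N3 drops to a single bond. The six-membered ring stays whole as drawn: C8 keeps its two ring neighbours and changes its one outside partner, O1 for N3. The trifluoromethyl group stays on C2, the methyl group stays on N3, and the methoxymethyl group stays on its ring carbon. No hydrogen changes place, and nothing comes in from outside: both sides hold the same atoms, so one molecule is rearranging on its own, with no second reagent in the equation. In plain words, an imidate turns into an amide, and the ring walks from oxygen to nitrogen. What has to happen at C8 is an exchange of oxygen for nitrogen on a ring carbon, all in this one step.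

How high is the barrier for that? Energies are electronic, at B3LYP-D3(BJ)/def2-SVP; the barrier is counted from the minimum at the reactant end of the path; each number in a solvent rests on single points at the gas-phase geometries and is set against the gas phase; 0.5 kcal/mol or less counts as about the same. The calculation gives the shift of the ring from O1 to N3 a barrier of 43.7 kcal/mol in the gas phase. Acetonitrile lowers the barrier by 0.7 kcal/mol in the conductor-like model and lowers it by 0.9 kcal/mol in SMD. The methoxymethyl group and the trifluoromethyl group stand on the same atoms at both ends of the step. Toluene lowers the barrier by 0.3 kcal/mol in the conductor-like model and lowers it by 0.7 kcal/mol in SMD: the first counts as about the same as in the gas phase. Between the two solvents in the conductor-like model the barrier differs by 0.4 kcal/mol, which counts as about the same. By charge is meant the IAO charge. The labelled atoms are the ring carbon C8, the oxygen O1, the carbon C2 and the nitrogen N3, and at them C8-N3 forms, C8-O1 breaks, O1-C2 rises to a double bond and C2-N3 drops to a single bond. The labelled atoms bear 0.12 e more charge, whatever its sign, at the transition state than at the reactant end of the path. Take 100 steps computed alike whose labelled atoms bear over 0.10 e more charge, signs aside, at the transition state: acetonitrile in the conductor-like model lowers the barrier in 62 of them, leaves it about the same in 21 and raises it in 17; this step is among the 62 with the lower barrier; in SMD acetonitrile lowers this step's barrier.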